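The ether side of the reaction `C[C:5](=[CH2:7])[O:9][CH2:6]/[CH:2]=[CH:1]/c1cc(F)cc(F)c1>>C[C:5]([CH2:7][C@@H:1](c1cc(F)cc(F)c1)[CH:2]=[CH2:6])=[O:9]` shows a methyl group on C5, which is double-bonded to C7 and single-bonded to O9. O9 is joined to the methylene carbon C6, C6 is bonded to C2, and C2 is double-bonded to C1. C1 carries a phenyl ring with two fluorine atoms, and the product is a methyl ketone with a terminal vinyl group. As drawn, from left to right, this step is a Claisen-type [3,3]-sigmatropic rearrangement of an allyl vinyl or allyl aryl ether, sulfide or amine.

As drawn, C7-C1 forms and O9-C6 breaks. C5-O9 rises to a double bond, C6-C2 rises to a double bond, C7-C5 drops to a single bond and C2-C1 drops to a single bond. The reacting atoms C7, C5, O9, C6, C2 and C1 form a ring of six atoms at the transition state, and its shape is a boat, with these atoms lying roughly as in the boat form of cyclohexane.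

From the structures one would expect the aryl group on C1 to lower the barrier relative to the parent ether. The forecaster reasoned that delocalization into the ring would stabilize the bond-forming end. The fluorine atoms should temper that stabilization slightly. The forecaster argued that a boat would suffer from eclipsing, and it judged that the aryl group would sit less favorably there. Such a boat barrier was thought to lie above a typical chair barrier. The forecaster reasoned that the new carbonyl group would make the step run downhill, and it expected the lost conjugation of the aryl ring to reduce that gain.

Unless something else is named, barriers are counted from the reactant at its lowest located minimum and given in electronic energy, in the gas phase, at ωB97M-V/def2-TZVP//B3LYP-D3(BJ)/def2-SVP. The calculation gives a barrier that comes to 35.9 kcal/mol in electronic energy above the reactant at its lowest located minimum at ωB97M-V/def2-TZVP//B3LYP-D3(BJ)/def2-SVP in the gas phase. On the height of the step, the blind forecast of 33.0 kcal/mol for the barrier in electronic energy above the reactant at its lowest located minimum at ωB97M-V/def2-TZVP//B3LYP-D3(BJ)/def2-SVP in the gas phase proved 2.9 kcal/mol too low. The count can also begin at another minimum, which gives a barrier that comes to 35.0 kcal/mol in electronic energy above the minimum at the reactant end of the path at ωB97M-V/def2-TZVP//B3LYP-D3(BJ)/def2-SVP in the gas phase.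

Other levels can be applied to the same geometries. With the saddle point and the minima on both sides kept as optimised at B3LYP-D3(BJ)/def2-SVP, the barrier in electronic energy above the reactant at its lowest located minimum in the gas phase comes to 29.8 kcal/mol at B3LYP-D3(BJ)/def2-SVP, 27.9 kcal/mol at B3LYP-D3(BJ)/6-31G(d), 37.6 kcal/mol at M06-2X/6-31G(d), 32.0 kcal/mol at PBE0-D3(BJ)/def2-TZVP and 35.9 kcal/mol at ωB97M-V/def2-TZVP. Shifts against the geometry's own level come next. Going from B3LYP-D3(BJ)/def2-SVP to B3LYP-D3(BJ)/6-31G(d)//B3LYP-D3(BJ)/def2-SVP, in electronic energy in the gas phase, lowers the barrier, counted from the reactant at its lowest located minimum, by 1.9 kcal/mol. Going from B3LYP-D3(BJ)/def2-SVP to M06-2X/6-31G(d)//B3LYP-D3(BJ)/def2-SVP, in electronic energy in the gas phase, raises the barrier, counted from the reactant at its lowest located minimum, by 7.8 kcal/mol. Going from B3LYP-D3(BJ)/def2-SVP to PBE0-D3(BJ)/def2-TZVP//B3LYP-D3(BJ)/def2-SVP, in electronic energy in the gas phase, raises the barrier, counted from the reactant at its lowest located minimum, by 2.2 kcal/mol.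

The step leads on to the ketone. The path shows a reaction energy of -15.8 kcal/mol in electronic energy between the minima at the two ends of the path at ωB97M-V/def2-TZVP//B3LYP-D3(BJ)/def2-SVP in the gas phase. The geometry's level yields a reaction energy of -14.3 kcal/mol in electronic energy between the minima at the two ends of the path at B3LYP-D3(BJ)/def2-SVP in the gas phase. The step ends with a reaction energy of -17.2 kcal/mol in electronic energy between the reactant and the product, each at its lowest located minimum at ωB97M-V/def2-TZVP//B3LYP-D3(BJ)/def2-SVP in the gas phase. The blind forecast of -17.0 kcal/mol for the reaction energy in electronic energy between the reactant and the product, each at its lowest located minimum at ωB97M-V/def2-TZVP//B3LYP-D3(BJ)/def2-SVP in the gas phase proved 0.2 kcal/mol too high, which counts as a hit.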